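`C[Si](C)(C)[C@H:4]1[C:1](=O)[CH:5]=[C:8]1c1ncco1`

The reactant is a ketone built on a four-membered carbon ring, and a trimethylsilyl group and an oxazolyl ring sit on neighbouring atoms of that ring. C4 carries the trimethylsilyl group and one hydrogen, and it is bonded to the carbonyl carbon C1 and to C8. C8 carries the oxazolyl ring and is doubly bonded to C5, which bears one hydrogen and is joined to C1. The step as drawn is `C[Si](C)(C)[C@H:4]1[C:1](=O)[CH:5]=[C:8]1c1ncco1>>C[Si](C)(C)/[CH:4]=[C:8](\c1ncco1)[CH:5]=[C:1]=O`.

As drawn, from left to right, this step is an electrocyclic ring opening of a cyclobutenone to a vinylketene.

Read from the two sides of the drawing, C1-C4 breaks, C1-C5 rises to a double bond, C8-C4 rises to a double bond and C5-C8 drops to a single bond. On the right, C4 still holds the silyl group and C8 still holds the oxazolyl ring, while C1 keeps its oxygen.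

The forecaster pictured one sigma bond breaking and the pi density redistributing over the ring atoms, with rotation at C4 swinging the silyl group outward. The forecaster expected the silyl group to donate into the stretching C1-C4 bond and to trim the barrier a little. The oxazolyl ring on C8 should extend the conjugation of the emerging system, and part of that gain should already be felt at the transition state. The forecaster reasoned that the stretching of C1-C4 and the rotation at C4 would run together and that the step would be close to thermoneutral, so the transition state should sit roughly midway. It expected a single motion with no hidden intermediate or plateau, so the path should run in one stage.

Now the path, from the reactant end onward. What follows is electronic energy at B3LYP-D3(BJ)/def2-SVP in the gas phase wherever nothing else is named, with each barrier counted from the minimum at the reactant end of the path. By bond order is meant the Wiberg bond order in the IAO basis.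

The bond to watch is C1-C4: at 6% of the stretch of the path in which the bonds change the electronic energy at B3LYP-D3(BJ)/def2-SVP in the gas phase is 10.5 kcal/mol above the minimum at the reactant end of the path, with C1-C4 at 1.66 Å (bond order 0.87).

Where does the transition state lie? The transition state lies at 58% of the stretch of the path in which the bonds change. The blind forecast that the transition state would be central holds: judged by how far the bond changes have come, the transition state is central.

How high is the climb to that point? The calculation arrives at a barrier in electronic energy above the minimum at the reactant end of the path at B3LYP-D3(BJ)/def2-SVP in the gas phase that comes to 24.9 kcal/mol. Beside it stands a barrier in electronic energy above the minimum at the reactant end of the path at ωB97M-V/def2-TZVP//B3LYP-D3(BJ)/def2-SVP in the gas phase that comes to 27.9 kcal/mol. The blind forecast of 25.0 kcal/mol for the barrier in electronic energy above the minimum at the reactant end of the path at B3LYP-D3(BJ)/def2-SVP in the gas phase came out 0.1 kcal/mol too high, which counts as a hit. Regarding the course of the path, the blind forecast that the path would run in one stage holds: along the path the bonds change in one stage.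

Then, at C1-C4 again, at 100% of the stretch of the path in which the bonds change the electronic energy at B3LYP-D3(BJ)/def2-SVP in the gas phase is 14.6 kcal/mol above the minimum at the reactant end of the path, with C1-C4 at 2.50 Å (bond order 0.10). At 100% of that stretch the path is not yet at its end: the energy there lies 14.6 kcal/mol above the minimum at the product end of the path. The step has a reaction energy in electronic energy between the minima at the two ends of the path at B3LYP-D3(BJ)/def2-SVP in the gas phase that comes to 0.0 kcal/mol.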